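The forecaster in this case worked from drawings alone. It could see the structures, the two bonds marked as changing, the level and the medium; it could see no energy, no distance and no bond order from the calculation.

The step as drawn is `O=[N+]([O-])[C@H]1[C@H](C(F)(F)F)[C@@H:4]2[CH:8]=[CH:6][C@H:2]1[C:5](=O)[O:3]2>>O=[C:5]=[O:3].O=[N+]([O-])[C@H]1[C@H](C(F)(F)F)[CH:4]=[CH:8][CH:6]=[CH:2]1`. As drawn, from left to right, this step is a retro-Diels-Alder loss of carbon dioxide from the bicyclic adduct of a 2-pyrone and an alkene. In the reactant, C2 and C4 are the bridgehead carbons of the bicycle. Three bridges join them: the lactone bridge of C5 and O3, the alkene bridge of C6 and C8, and a saturated bridge of two carbons. In that last bridge the carbon joined to C2 bears the nitro group, and the carbon joined to C4 bears the trifluoromethyl group. Two bonds break, C2-C5 and C4-O3, and C5 and O3 leave as carbon dioxide, `O=[C:5]=[O:3]`. The remaining ring is `O=[N+]([O-])[C@@H]1[CH:2]=[CH:6][CH:8]=[CH:4][C@H]1C(F)(F)F`. In it C2-C6 rises to a double bond and C8-C4 rises to a double bond, while C6-C8 drops to a single bond. In the departing fragment O3-C5 rises to a double bond.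

From these structures the forecaster reasoned that the cost would lie in cutting a carbonyl carbon from one saturated carbon and an ester oxygen from a second one. It argued that the stability of linear carbon dioxide and the conjugation gained in the diene would drive the step. The forecaster judged that the nitro and trifluoromethyl groups would neither help nor hinder the barrier much. The two breaking bonds were expected to differ in character. The forecaster reasoned that the carbon-oxygen bond would be the more polar one and that the lactone oxygen could take up negative charge as the carbonyl end began to linearise. It expected C4-O3 to be the longer of the two at the transition state. Both bonds were expected to be stretched past their equilibrium lengths and to remain unbroken. The forecaster concluded that such stretching and a moderately exothermic overall change should place the transition state centrally on the path.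

For the computed path, here the level is ωB97M-V/def2-TZVP//B3LYP-D3(BJ)/def2-SVP in the gas phase, energies are told in electronic energy and a barrier is measured from the minimum at the reactant end of the path, save where something else is named. The transition state has a single imaginary frequency of 569i cm-1, and the path runs in one stage. The height of the step comes out as a barrier of 39.6 kcal/mol above the minimum at the reactant end of the path, in electronic energy at ωB97M-V/def2-TZVP//B3LYP-D3(BJ)/def2-SVP in the gas phase. The blind forecast of 31.0 kcal/mol for the barrier in electronic energy above the minimum at the reactant end of the path at ωB97M-V/def2-TZVP//B3LYP-D3(BJ)/def2-SVP in the gas phase turned out 8.6 kcal/mol too low. The step as a whole carries a -9.0 kcal/mol reaction energy between the minima at the two ends of the path, in electronic energy at ωB97M-V/def2-TZVP//B3LYP-D3(BJ)/def2-SVP in the gas phase.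

The geometry comes next. The path opens with a C2-C5 distance of 1.53 Å at the reactant end of the path and arrives at a C2-C5 distance of 1.81 Å at the transition state. The forecast of 2.15 Å for C2-C5 turned out 0.34 Å too long. For the carbon-oxygen bond the corresponding pair is a C4-O3 distance of 1.44 Å at the reactant end of the path and a C4-O3 distance of 2.13 Å at the transition state. The forecast of 2.25 Å for C4-O3 turned out 0.12 Å too long, which counts as a hit.

Bond orders give the second view of the same structure, and bond orders are Wiberg bond orders in the IAO basis and charges are IAO charges, at B3LYP-D3(BJ)/def2-SVP. The saddle point carries a C2-C5 bond order of 0.57 at the transition state and a C4-O3 bond order of 0.30. Within the ring it has a C2-C6 bond order of 1.27, a C8-C4 bond order of 1.43 and a C6-C8 bond order of 1.45. The departing fragment has an O3-C5 bond order of 1.50. Turning to the motion itself, C2-C5 makes up 67% of the stretching of the two breaking bonds in the imaginary mode, and C4-O3 makes up 33% of the stretching of the two breaking bonds in the imaginary mode. As for the distance covered, C2-C5 stands at 39% of its change in bond order at the transition state, and C4-O3 stands at 67% of its change in bond order. On average the two breaking bonds stand at 53% of their change in bond order, with a synchronicity of 0.73 at the transition state. The blind forecast that the transition state would be central holds: the saddle point is central.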